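`COC(=O)C[C:9]#[C:1][CH2:4][O:5][S:2]C(C)(C)C`

C9-S2 has to be made and C4-O5 has to be broken in `COC(=O)C[C:9]#[C:1][CH2:4][O:5][S:2]C(C)(C)C>>COC(=O)C[C:9](=[C:1]=[CH2:4])[S@@:2](C(C)(C)C)=[O:5]`. The step drawn here, read from left to right, is a [2,3]-sigmatropic rearrangement of a propargylic sulfenate to an allenyl sulfoxide.

What is the reactant? It is a methyl ester whose carbon next to the carbonyl group is a methylene group attached to C9. C9 is joined by a triple bond to C1. C1 carries the methylene carbon C4, C4 carries O5, and O5 is singly bonded to S2, a divalent sulfur that also bears a tert-butyl group.

Which atoms react? At the saddle point the reacting atoms C9, C1, C4, O5 and S2 form a ring of five atoms.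

What is new in the product? C9-S2 is a new bond, and O5 has lost its bond to carbon. C9-C1 is now a double bond. C1-C4 rises to a double bond, which makes C4 the terminal methylene end of an allene, with C1 as its central carbon. O5-S2 rises to a double bond. S2 now bears O5, C9 and the tert-butyl group, as the sulfur of a sulfoxide.

On geometries from B3LYP-D3(BJ)/def2-SVP throughout: electronic energies in the gas phase, with barriers from the reactant at its lowest located minimum. From B3LYP/def2-SVP to B3LYP-D3(BJ)/def2-SVP this step's barrier goes from 23.1 kcal/mol to 20.4 kcal/mol: by -2.7 kcal/mol. In its class 138 steps are computed alike, median move -2.6 kcal/mol; eight of ten of those steps lie between -3.9 kcal/mol and -0.5 kcal/mol: this step lies inside that span. The B3LYP-D3(BJ)/def2-SVP barrier of a next step computed alike is estimated from its B3LYP/def2-SVP barrier by adding the class's median, and 2.1 kcal/mol is the allowance: eight of ten or more of the steps counted came within the allowance. Taken as it is, this step's barrier at B3LYP/def2-SVP misses the one at B3LYP-D3(BJ)/def2-SVP by 2.7 kcal/mol; after the median is added the sum, 20.5 kcal/mol, stands 0.1 kcal/mol away, within the allowance. This step does not belong to the 138 steps counted.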